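The structures as drawn, `c1cc([C:3](CCC/[CH:2]=[CH:9]/[CH:1]=[CH2:8])=[CH2:7])co1>>c1cc([C@@:3]23CCC[C@@H:2]2[CH:9]=[CH:1][CH2:8][CH2:7]3)co1`, put a furan ring on C3, and C3 carries the methylene end C7 through a double bond. A chain of three methylene groups links C3 to C2. C2 starts a run of two conjugated double bonds, C9-C2 and C8-C1, joined by C1-C9, and C8 is a second methylene end. Two bonds form, C8-C7 and C2-C3. C1-C9 rises to a double bond. C8-C1 drops to a single bond, C9-C2 drops to a single bond, and C7-C3 drops to a single bond. The product as drawn has a six-membered ring with one double bond, fused to a five-membered ring, and the furan ring stays intact. As drawn, from left to right, this step is an intramolecular Diels-Alder reaction.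

Before anyone quotes a barrier for this, what has to be known? Which kind of energy is meant, counted from where, and how far does the number move between kinds? The convention comes in here: the level is ωB97M-V/def2-TZVP//B3LYP-D3(BJ)/def2-SVP in the gas phase and the energies are given in electronic energy, unless something else is named; a barrier is counted from the reactant at its lowest located minimum. The saddle point, cis at the ring fusion, stands at a barrier of 30.3 kcal/mol in electronic energy above the reactant at its lowest located minimum at ωB97M-V/def2-TZVP//B3LYP-D3(BJ)/def2-SVP in the gas phase.

Is a bare electronic energy enough? Vibrations are missing from it. Zero-point energy is the vibrational energy that a molecule keeps even in its lowest quantum state. Counting it, the step has a barrier of 30.9 kcal/mol in electronic energy with zero-point energy above the reactant at its lowest located minimum at ωB97M-V/def2-TZVP//B3LYP-D3(BJ)/def2-SVP in the gas phase. What does enthalpy make of that? The step shows a barrier of 29.6 kcal/mol in enthalpy above the reactant at its lowest located minimum at ωB97M-V/def2-TZVP//B3LYP-D3(BJ)/def2-SVP in the gas phase. And free energy? The calculation places the step at a barrier of 34.5 kcal/mol in free energy (harmonic, 1 atm) above the reactant at its lowest located minimum at ωB97M-V/def2-TZVP//B3LYP-D3(BJ)/def2-SVP in the gas phase. Does the treatment of the low modes matter? Handled after Grimme, they leave the step with a barrier of 33.2 kcal/mol in free energy (low modes after Grimme, 1 atm) above the reactant at its lowest located minimum at ωB97M-V/def2-TZVP//B3LYP-D3(BJ)/def2-SVP in the gas phase. What about the standard state? The harmonic treatment at the molar standard state has a barrier of 34.5 kcal/mol in free energy (harmonic, 1 M) above the reactant at its lowest located minimum at ωB97M-V/def2-TZVP//B3LYP-D3(BJ)/def2-SVP in the gas phase. The Grimme treatment there has a barrier of 33.2 kcal/mol in free energy (low modes after Grimme, 1 M) above the reactant at its lowest located minimum at ωB97M-V/def2-TZVP//B3LYP-D3(BJ)/def2-SVP in the gas phase.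

Where does the step lead? The step has a reaction energy in electronic energy between the minima at the two ends of the path at ωB97M-V/def2-TZVP//B3LYP-D3(BJ)/def2-SVP in the gas phase that comes to -37.7 kcal/mol. It also shows a reaction energy in electronic energy between the minima at the two ends of the path at B3LYP-D3(BJ)/def2-SVP in the gas phase that comes to -33.0 kcal/mol.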